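`C[B:2](C)[CH2:4]/[CH:3]=[CH:6]\C1CC1`

I start with what is drawn. B2 carries two methyl groups and sits on the methylene carbon C4. C4 is bonded to C3. C3 is double-bonded to C6. C6 carries a hydrogen and a cyclopropyl ring. So the reactant is an allyl chain with boron at one end and the three-membered ring at the other.

I write the step down: `C[B:2](C)[CH2:4]/[CH:3]=[CH:6]\C1CC1>>C[B:2](C)[C@H:6](C1CC1)[CH:3]=[CH2:4]`. As drawn, from left to right, this step is a 1,3-borotropic shift of an allylboron compound.

I read the changes off the drawing. B2-C6 forms. B2-C4 breaks. C3-C6 drops to a single bond. C4-C3 rises to a double bond. In the product B2 sits on C6, next to the ring, and C4 is a methylene end.

Now for what one would expect from these structures alone. The forecaster reasoned that the empty p orbital on boron would make the shift easy. It expected boron to reach over to C6 while still touching C4. The forecaster reasoned that the two bond changes would be coupled through the same allyl framework. It concluded that they should run in concert. It expected a transition state roughly midway. It expected a path in a single stage. It guessed a barrier to suit an easy shift.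

Now to the calculation. I fix the terms before I use any number: unless something else is named, an energy here is an electronic energy at B3LYP-D3(BJ)/def2-SVP in the gas phase, and a barrier is counted from the minimum at the reactant end of the path. Bond orders are Wiberg bond orders in the IAO basis.

Take B2-C6 and B2-C4 at a point on the climb: at 25% of the stretch of the path in which the bonds change the electronic energy at B3LYP-D3(BJ)/def2-SVP in the gas phase is 11.4 kcal/mol above the minimum at the reactant end of the path, with B2-C6 at 2.34 Å (bond order 0.23), B2-C4 at 1.62 Å (0.86).

Where does the transition state lie? The transition state comes at 55% of the stretch of the path in which the bonds change. I check B2-C6 and B2-C4 there: at 55% of the stretch of the path in which the bonds change the electronic energy at B3LYP-D3(BJ)/def2-SVP in the gas phase is 18.6 kcal/mol above the minimum at the reactant end of the path, with B2-C6 at 1.80 Å (bond order 0.61), B2-C4 at 1.88 Å (0.54). The blind forecast that the transition state would be central holds: judged by how far the bond changes have come at the transition state, 54% on average (under 40% early, over 60% late), the transition state is central; the per cent of the stretch says where it lies on the way, which is another measure.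

On the shape of the path, the blind forecast that the path would run in one stage holds: the path runs in one stage.

For the height of the saddle point, the calculation gives a barrier of 15.8 kcal/mol in electronic energy above the minimum at the reactant end of the path at ωB97M-V/def2-TZVP//B3LYP-D3(BJ)/def2-SVP in the gas phase. Beside it I set a barrier of 18.6 kcal/mol in electronic energy above the minimum at the reactant end of the path at B3LYP-D3(BJ)/def2-SVP in the gas phase. The blind forecast of 14.0 kcal/mol for the barrier in electronic energy above the minimum at the reactant end of the path at B3LYP-D3(BJ)/def2-SVP in the gas phase lies 4.6 kcal/mol under the calculated value.

Now B2-C6 and B2-C4 along the stretch. B2-C6 reaches half of its change at 48% of the stretch of the path in which the bonds change, and B2-C4 reaches half of its change at 58% of that stretch. Turning to the sequence, the blind forecast that the two bonds would change together along the path has the numbers leaning against it: they put B2-C6 ahead of B2-C4, though not by enough on every measure for a firm call.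

At 55% of the stretch of the path in which the bonds change the path is not yet at its end: the energy there lies 14.1 kcal/mol above the minimum at the product end of the path. Last comes a reaction energy in electronic energy between the minima at the two ends of the path at B3LYP-D3(BJ)/def2-SVP in the gas phase that comes to 4.5 kcal/mol.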